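Let us put on the board what the forecaster could see, and what not. It had the two drawn structures, the list of bonds that change, the level and the medium. It had no geometry, no energy and no number from any calculation. The reactant is `CCOC(=O)[C@H:7]([CH2:4][CH:6]=[CH2:8])[CH:3]=[CH2:2]` and the product is `CCOC(=O)/[CH:7]=[CH:3]/[CH2:2][CH2:8][CH:6]=[CH2:4]`.

We read the drawing ourselves before we go on. C7 carries the ester group, a hydrogen, the vinyl arm that starts at C3 and the allyl arm that starts at C4. Between the two sides C4-C7 breaks and C8-C2 forms. C7-C3 rises to a double bond, and C6-C4 rises to a double bond. C8-C6 drops to a single bond, and C3-C2 drops to a single bond. Six carbons take part, and in the product the new double bond next to C7 stands beside the ester carbonyl.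

Now the reasoning from the structures alone. The forecaster pictured a shift in which all six carbons would move their electrons at once through a chair-shaped ring. The forecaster reasoned that the ester group on C7 would conjugate with the allyl-like fragment at the transition state and should bring the barrier under that of an unsubstituted diene. The forecaster thought that the reaction would release energy, since the product would gain a conjugated enoate and a more substituted alkene. The forecaster argued that the cost of locking the flexible chain into the chair should then be added on top of that. For the geometry, the forecaster expected the ester group and the energy release to make the transition state somewhat asymmetric. It expected the breaking bond to be stretched and the forming bond to be the longer of the two, since bond formation at the remote terminus should trail. The forecaster judged that the bonds would stand roughly midway between made and broken, so it guessed a central transition state.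

Now we wipe that corner of the board and turn to the optimised saddle point. Its reacting atoms form a ring of six atoms in a chair, with the ester carbonyl s-cis to the developing C7-C3 double bond, and the saddle point has a single imaginary frequency of 469i cm-1. The path has a single stage.

We start with the geometry at the new bond. The calculation places C8-C2 at 2.19 Å at the transition state, against C8-C2 at 1.55 Å at the product end of the path. The blind forecast of 2.15 Å for C8-C2 at the transition state came out 0.04 Å too short, which counts as a hit.

The old bond comes next on the board. It starts as C4-C7 at 1.56 Å at the reactant end of the path, and the saddle point has C4-C7 at 2.13 Å at the transition state. For this second distance, the forecast of 1.99 Å for C4-C7 came out 0.14 Å too short, which counts as a hit. Set side by side, C8-C2 at the transition state, 2.19 Å, is longer than C4-C7, 2.13 Å.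

How do the two stretches share the imaginary mode? C8-C2 makes up 55% of the stretching of the two forming and breaking bonds in the imaginary mode, and C4-C7 makes up 45% of the stretching of the two forming and breaking bonds in the imaginary mode.

How high is the climb? We need a convention before we write an energy: barriers are counted from the reactant at its lowest located minimum; unless something else is named they are given in free energy (low modes after Grimme, 1 M), in the gas phase, at ωB97M-V/def2-TZVP//B3LYP-D3(BJ)/def2-SVP. Across the whole step we find a reaction energy of -2.3 kcal/mol in free energy (low modes after Grimme, 1 M) between the separate, relaxed molecules of the two sides at ωB97M-V/def2-TZVP//B3LYP-D3(BJ)/def2-SVP in the gas phase. For the climb itself the computed result is a barrier in free energy (low modes after Grimme, 1 M) above the reactant at its lowest located minimum at ωB97M-V/def2-TZVP//B3LYP-D3(BJ)/def2-SVP in the gas phase that comes to 35.7 kcal/mol. The blind forecast of 32.0 kcal/mol for the barrier in free energy (low modes after Grimme, 1 M) above the reactant at its lowest located minimum at ωB97M-V/def2-TZVP//B3LYP-D3(BJ)/def2-SVP in the gas phase came out 3.7 kcal/mol too low.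

What remains is how far the bonds have come at the top. A word on the bookkeeping: charges are IAO charges and bond orders are Wiberg bond orders in the IAO basis, at B3LYP-D3(BJ)/def2-SVP. In the optimised structure we read C8-C2 with a bond order of 0.40 at the transition state and C4-C7 with a bond order of 0.43. Around the rest of the ring stand C6-C4 with a bond order of 1.43, C7-C3 with a bond order of 1.37 and C8-C6 with a bond order of 1.49. The sixth edge of the ring is C3-C2 with a bond order of 1.51. Expressed as progress, C8-C2 has made 40% of its change in bond order, and C4-C7 has made 54% of its change in bond order. On average the two forming and breaking bonds stand at 47% of their change in bond order. On the position of the saddle point along the path, the blind forecast that the transition state would be central holds: the transition state is central.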